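What exactly happens to the azide group in this step?

The step, drawn with its labels, is `Cc1cc(-c2ccc(C#N)cc2)c[c:3]([N:8]=[N+:5]=[N-:2])[n:1]1>>Cc1cc(-c2ccc(C#N)cc2)c[c:3]2[n:8][n:5][n:2][n:1]12`. Let us go slowly and start with what the drawing alone tells us. On the left stands a six-membered ring with one nitrogen in it, and that nitrogen is N1. Right next to N1 in the ring sits C3, and C3 bears the azide group, a chain of three nitrogens: N8 is bonded to C3, N5 stands in the middle, and N2 is the free end. On the other side of N1, the neighbouring ring carbon carries a methyl group. The ring carbon opposite N1 carries a phenyl ring, and that phenyl ring has a cyano group at its far end. Neither of these two groups sits on C3 or N1. As drawn, N5 has a formal positive charge and N2 a formal negative charge.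

Now look at the right-hand side, where the drawing has no formal charges. N2 is bonded to N1, so N1-N2 is the new bond. C3 stays bonded to N8, and N5 to N2, in both drawings. The right-hand molecule has a five-membered ring of four nitrogens and one carbon, fused to the six-membered ring.

The step drawn here, read from left to right, is an azide-tetrazole ring closure.

To follow the atoms along the path, we need two conventions. The setting, unless another is named: electronic energy, B3LYP-D3(BJ)/def2-SVP, the gas phase, with a barrier measured from the minimum at the reactant end of the path. By bond order is meant the Wiberg bond order in the IAO basis, by charge the IAO charge.

Keep your eye on N1 and N2, the two atoms of the new bond. 3% of the way along the stretch of the path in which the bonds change, the electronic energy at B3LYP-D3(BJ)/def2-SVP in the gas phase lies 14.2 kcal/mol above the minimum at the reactant end of the path; N1-N2 measures 2.44 Å (bond order 0.10).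

Where does the transition state lie? The transition state is reached at 47% of the stretch of the path in which the bonds change.

How high does it stand? The calculation finds a barrier of 19.9 kcal/mol above the minimum at the reactant end of the path, in electronic energy at B3LYP-D3(BJ)/def2-SVP in the gas phase. Beside that stands a barrier of 19.7 kcal/mol above the minimum at the reactant end of the path, in electronic energy at ωB97M-V/def2-TZVP//B3LYP-D3(BJ)/def2-SVP in the gas phase.

How far has the forming bond come at this transition state? At the transition state the forming bond stands at 36% of its change in bond order; under 40% counts as early and over 60% as late, so it is early; the per cent of the stretch measures something else, the place on the way.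

Look again at N1 and N2 there: 47% of the way along the stretch of the path in which the bonds change, the electronic energy at B3LYP-D3(BJ)/def2-SVP in the gas phase lies 19.9 kcal/mol above the minimum at the reactant end of the path; N1-N2 measures 2.00 Å (bond order 0.44). The point at 47% of that stretch is not the path's end: its energy stands 20.1 kcal/mol above the minimum at the product end of the path. The step comes with a -0.2 kcal/mol reaction energy between the minima at the two ends of the path, in electronic energy at B3LYP-D3(BJ)/def2-SVP in the gas phase.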